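`FC(F)(F)[C:4]#[N+:8][O-:5].COC(=O)[C:9]1=[CH:6]C(=O)C=CC1=O`

What happens to the barrier of this cycloaddition when the group on C9 of the quinone is changed from methoxycarbonyl to chloro?

Let us begin with the drawings. In `COC(=O)[C:9]1=[CH:6]C(=O)C=CC1=O` the alkene carbon C9 carries the methoxycarbonyl group, and in `O=C1C=CC(=O)[C:9](Cl)=[CH:6]1` the same carbon carries chlorine. Its neighbour C6 carries hydrogen in both. The other partner is `[O-:5][N+:8]#[C:4]C(F)(F)F` in both members, with a trifluoromethyl group on C4, which is joined through N8 to O5. Two bonds form, C4-C6 and O5-C9, so a ring of five atoms closes, and C6-C9 drops to a single bond while C4-N8 drops from a triple to a double bond. The group that varies therefore sits directly on an atom that gains a bond.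

From these structures one would expect C4-C6 to run ahead, with negative character gathering on C9. The forecaster reasoned that the methoxycarbonyl group would spread that charge and lower the acceptor orbital of the alkene. It reasoned that chlorine would do both less well. The forecaster expected some penalty for the ester as C9 pyramidalized, but it judged that penalty mild. The forecaster concluded that the methoxycarbonyl member would have the lower barrier, and it guessed a figure for the gap.

The level is ωB97M-V/def2-TZVP//B3LYP-D3(BJ)/def2-SVP in the gas phase and the energies are given in electronic energy, unless something else is named; a barrier is counted from the separated molecules. On the order of the two barriers, the blind forecast that the methoxycarbonyl member would have the lower barrier holds: the barrier in electronic energy above the separated molecules at ωB97M-V/def2-TZVP//B3LYP-D3(BJ)/def2-SVP in the gas phase for the chloro member, 11.1 kcal/mol, is higher than that for the methoxycarbonyl member, 8.4 kcal/mol. The blind forecast of 2.0 kcal/mol for the gap by which the methoxycarbonyl member would lie below the other, both barriers taken in electronic energy above the separated molecules at ωB97M-V/def2-TZVP//B3LYP-D3(BJ)/def2-SVP in the gas phase, came out 0.7 kcal/mol too small, which counts as a hit. Setting one member directly beside the other, the barrier in electronic energy above the separated molecules at ωB97M-V/def2-TZVP//B3LYP-D3(BJ)/def2-SVP in the gas phase of the methoxycarbonyl member lies 2.7 kcal/mol below that of the chloro member.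

Now take each transition state in turn. The bond orders are of Wiberg's kind, in the IAO basis and the charges are IAO charges, at B3LYP-D3(BJ)/def2-SVP. Start with O5-C9, the bond that closes on the carbon we changed, and set it beside C4-C6. C4-C6 is further along than O5-C9 at the transition state of the methoxycarbonyl member, and at the transition state of the chloro member, O5-C9 is less advanced than C4-C6. On the position along the path, the transition state is early in both members. The two members are about the same in the mean share of their change in bond order that the two forming bonds have made, the charge on C4, the charge on O5 and the synchronicity, all at the transition state.

What differs sits on the two alkene carbons. Taking the substituted carbon, the charge on C9 at the transition state of the methoxycarbonyl member, -0.07 e, is more negative than that at the transition state of the chloro member, -0.03 e. Its neighbour shows the contrast too: the charge on C6 at the transition state of the methoxycarbonyl member, -0.15 e, is more positive than that at the transition state of the chloro member, -0.19 e.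

The step ends in `COC(=O)[C@:9]12[O:5][N:8]=[C:4](C(F)(F)F)[C@H:6]1C(=O)C=CC2=O` and `O=C1C=CC(=O)[C@:9]2(Cl)[O:5][N:8]=[C:4](C(F)(F)F)[C@H:6]12`, where the group stays on C9, now bonded to O5. For these two products, the reaction energy in electronic energy between the separate, relaxed molecules of the two sides at ωB97M-V/def2-TZVP//B3LYP-D3(BJ)/def2-SVP in the gas phase for the chloro member, -45.8 kcal/mol, is higher than that for the methoxycarbonyl member, -47.4 kcal/mol. Finally, the barrier in electronic energy above the separated molecules at B3LYP-D3(BJ)/def2-SVP in the gas phase for the chloro member, 5.6 kcal/mol, is higher than that for the methoxycarbonyl member, 2.7 kcal/mol.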